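Here is the step as drawn, and you start with what sits on its reacting atoms: `C[Se@@:6](=[O:9])[C@H:3]1CC[CH2:4]1>>C[Se:6][OH:9].C1C[CH:4]=[CH:3]1`. As drawn, from left to right, this step is a selenoxide syn elimination. What do you see on the left, in `C[Se@@](=O)C1CCC1`? Se6 carries a methyl group, O9 by a double bond, and the ring carbon C3. That ring has four carbons. C3 carries one hydrogen besides Se6, and its ring neighbour C4 carries two hydrogens, H4 among them. What stands on the right? There are two separate molecules: `C[Se:6][OH:9]`, where Se6 bears the methyl group and a hydroxyl group whose oxygen is O9, joined to selenium by a single bond, and cyclobutene, `[CH:4]1=[CH:3]CC1`. Which bonds are new, and which are gone? H4 passes from C4 to O9: H4-O9 forms and H4-C4 breaks. C3-Se6 breaks as well, and C4-C3 rises to a double bond.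

Electronic energies in the gas phase are used throughout; by reaction energy is meant the difference between the separate, relaxed molecules of the two sides; the geometries come from B3LYP-D3(BJ)/def2-SVP and stay the same at both levels. The reaction energy of this step is 7.6 kcal/mol at M06-2X/def2-TZVP, 8.5 kcal/mol at ωB97M-V/def2-TZVP: a shift of +0.9 kcal/mol. Within the class, over 99 counted steps, the same change of level shifts the reaction energy by +1.0 kcal/mol in the median, by +0.6 kcal/mol to +1.4 kcal/mol in eight of ten; among those counted, this step lies inside that span. With a further step of this class in hand, its reaction energy at M06-2X/def2-TZVP plus 1.0 kcal/mol stands for the one at ωB97M-V/def2-TZVP, with a margin of 0.4 kcal/mol, as far as that span reaches from the median; it is the shift's spread that the margin measures: how near either level comes to the true value is another matter. Applied to this step, the rule turns 7.6 kcal/mol into 8.6 kcal/mol (plus 1.0 kcal/mol), against 8.5 kcal/mol at ωB97M-V/def2-TZVP; the two values lie 0.1 kcal/mol apart, inside the margin.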